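A: The forecaster thought first of conjugation on seeing `C/[C:4]([CH:7]=O)=[C:2](/C)N`. It reasoned that the amino group, the double bond and the aldehyde group steady the reactant as one conjugated unit.

B: And the product, `C[CH:4]1[C:7](=O)[C:2]1(C)N`?

A: The forecaster reasoned that the three-membered ring gives that conjugation up. It thought that a carbonyl group inside so small a ring would be costly, and that the amino group on a saturated ring carbon would have nothing left to feed. The product was therefore expected to stand high above the reactant, and the transition state was expected to be late.

B: Let me read the drawing for myself. H7 sits on C7 in the reactant and on C4 in the product: C7-H7 breaks and C4-H7 forms. C2-C7 forms and closes the ring of C2, C4 and C7. C2-C4 drops to a single bond. The reacting atoms make a ring of four. What did the forecaster say about the lengths?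

A: The forecaster reasoned that H7 only has to reach the neighbouring carbon, so the new bond to C4 should be moderately stretched at the transition state. For the ring closure it reasoned that a late transition state should show the new carbon-carbon bond largely made, though longer than a normal single bond.

B: And the height?

A: The forecaster thought that ring closure, lost conjugation and a demanding hydrogen shift would combine. It expected no help from the amino group, and it guessed a very high barrier.

B: Geometry, then. What does the saddle point look like?

A: The calculation gives C4-H7 at 1.57 Å and C2-C7 at 1.69 Å and C7-H7 at 1.25 Å at the transition state.

B: Lengths alone tell me little about how much bonding is there. What are the bond orders, and of what kind?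

A: On the definitions: the charges are IAO charges and the bond orders are of Wiberg's kind, in the IAO basis, at B3LYP-D3(BJ)/def2-SVP on the data set's geometries. The calculation then gives a bond order of 0.31 for C4-H7 at the transition state, a bond order of 0.64 for C2-C7 and a bond order of 0.52 for C7-H7. The former double bond shows a bond order of 1.04 for C2-C4.

B: How do the ring closure and the hydrogen's new bond compare?

A: C2-C7 is further along than C4-H7 at the transition state. Over the set, on average the three forming and breaking bonds stand at 48% of their change in bond order at the transition state.

B: Now the energies. By what convention?

A: For the energies, what follows is electronic energy at B3LYP-D3/TZVP in the gas phase wherever nothing else is named, with each barrier counted from the reactant as the data set optimised it on its own. The RGD1 data set gives the energies, at B3LYP-D3/TZVP; ours, on the set's geometries, are the bond orders and charges, at B3LYP-D3(BJ)/def2-SVP; the set assigned the saddle point to this reaction with a trained classifier, and it reports no path followed from it at a DFT level. The calculation gives a barrier in electronic energy at B3LYP-D3/TZVP in the gas phase (above the reactant as the data set optimised it on its own) that comes to 98.8 kcal/mol.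

B: And the two sides against each other?

A: The calculation gives a reaction energy of 35.2 kcal/mol in electronic energy at B3LYP-D3/TZVP in the gas phase (between the molecules of the two sides, each as the data set optimised it on its own). For the way back it gives a 63.5 kcal/mol reverse barrier in electronic energy at B3LYP-D3/TZVP in the gas phase (above the product as the data set optimised it on its own).

B: Then item by item. The hydrogen's new bond?

A: On C4-H7: the blind forecast of 1.45 Å for C4-H7 at the transition state is 0.12 Å shorter than the calculated value and counts as a hit.

B: The ring-closing bond?

A: On C2-C7: the forecast of 1.95 Å for C2-C7 is 0.26 Å longer than the calculated value.

B: The place of the saddle point between the two sides?

A: On that, the blind forecast that the transition state would be late does not hold: the saddle point is central.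

B: And the barrier?

A: On the height: the blind forecast of 68.0 kcal/mol for the barrier in electronic energy at B3LYP-D3/TZVP in the gas phase (above the reactant as the data set optimised it on its own) lies 30.8 kcal/mol under the calculated value.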